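`Fc1ccc([C:6]#[N+:8][CH2-:1])cc1.Fc1ccc([C:5]#[CH:3])cc1`

Bonds C6-C3 and C1-C5 are the ones to find in this reaction as drawn: `Fc1ccc([C:6]#[N+:8][CH2-:1])cc1.Fc1ccc([C:5]#[CH:3])cc1>>Fc1ccc([C:6]2=[N:8][CH2:1][C:5](c3ccc(F)cc3)=[CH:3]2)cc1`. As drawn, from left to right, this step is a 1,3-dipolar cycloaddition of a nitrile ylide to an alkyne.

What do you have on the left? One molecule is the nitrile ylide `[CH2-:1][N+:8]#[C:6]c1ccc(F)cc1`, a chain of three atoms: C6 triply bonded to N8, and N8 singly bonded to C1. Mark its formal charges, plus on N8 and minus on C1. The other molecule is the alkyne `[CH:3]#[C:5]c1ccc(F)cc1`, with its triple bond between C3 and C5.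

And on the right? You have one molecule, `Fc1ccc([C:5]2=[CH:3][C:6](c3ccc(F)cc3)=[N:8][CH2:1]2)cc1`, with no formal charges and a five-membered ring made of C6, N8, C1, C5 and C3.

Which bonds are new? C6-C3 forms, joining the carbon of the ylide that stands at the triple bond to the terminal carbon of the alkyne. C1-C5 forms, joining the methylene end of the ylide to the inner carbon of the alkyne.

Which bonds are gone? None: the step breaks no drawn bond between any two atoms. What changes is the drawn multiplicity: C3-C5 is triple on the left and double on the right, and the triple bond at N8 is drawn double in the ring.

What sits at the reacting atoms? C6 and C5 each bear a para-fluorophenyl group, C3 bears one hydrogen and C1 bears two hydrogens.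

The comparison is of electronic energies in the gas phase; only the level of the energy changes: the geometries are those of B3LYP-D3(BJ)/def2-SVP; a reaction energy is the difference between the separate, relaxed molecules of the two sides. From M06-2X/def2-TZVP to ωB97M-V/def2-TZVP this step's reaction energy goes from -92.2 kcal/mol to -96.7 kcal/mol; that is a shift of -4.5 kcal/mol. Over 296 counted steps of this class, the same change of level shifts the reaction energy by -4.8 kcal/mol in the median, by -5.7 kcal/mol to -4.2 kcal/mol in eight of ten; among those counted, this step lies inside that span. For a further step in this class, take 4.8 kcal/mol off the value at M06-2X/def2-TZVP, and the result estimates its reaction energy at ωB97M-V/def2-TZVP, with a margin of 0.9 kcal/mol, as far as that span reaches from the median; what the margin covers is the shift's spread among the counted steps, not the error of either level. This step by the rule: -92.2 kcal/mol less 4.8 kcal/mol comes to -97.0 kcal/mol, where ωB97M-V/def2-TZVP gives -96.7 kcal/mol; 0.3 kcal/mol apart, inside the margin.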